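In `[O-:8][N+:3]#[C:4]C(F)(F)F` the carbon C4 carries a trifluoromethyl group and is joined through N3 to the oxygen O8, which bears the formal negative charge. In `C[C:9](C)=[CH:6]C=O` the carbon C9 holds two methyl groups, and its neighbour C6 holds one hydrogen and the aldehyde group.

Which bonds must change to reach `C[C:9]1(C)[O:8][N:3]=[C:4](C(F)(F)F)[C@@H:6]1C=O`? C4-C6 forms and O8-C9 forms. The product contains a ring of five atoms, and C4-N3 drops to a double bond while C6-C9 drops to a single bond.

How high should the climb be? The forecaster reasoned that the trifluoromethyl group would make the dipole strongly electrophilic. It reasoned that the two methyl groups on C9 would raise the filled alkene orbital, while the aldehyde was expected to pull the other way. The forecaster thought that the oxygen would have to approach a carbon already carrying two methyl groups, so a barrier somewhat above that of a terminal alkene was expected.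

How much energy should be released? The forecaster argued that two pi bonds would be traded for two sigma bonds. It expected the fully substituted C9 to take back part of that release.

A convention comes before any number: what follows is electronic energy at ωB97M-V/def2-TZVP on geometries from B3LYP-D3(BJ)/def2-SVP in the gas phase wherever nothing else is named, with each barrier counted from the separated molecules.

For the reaction between the reacting atoms, arranged in a ring of five atoms with the aldehyde carbonyl group s-cis to the C6-C9 double bond, the calculation finds an 11.1 kcal/mol barrier in electronic energy above the separated molecules at ωB97M-V/def2-TZVP//B3LYP-D3(BJ)/def2-SVP in the gas phase. On the barrier, the blind forecast of 13.0 kcal/mol for the barrier in electronic energy above the separated molecules at ωB97M-V/def2-TZVP//B3LYP-D3(BJ)/def2-SVP in the gas phase was 1.9 kcal/mol too high, which counts as a hit. The blind forecast of -41.0 kcal/mol for the reaction energy in electronic energy between the separate, relaxed molecules of the two sides at ωB97M-V/def2-TZVP//B3LYP-D3(BJ)/def2-SVP in the gas phase was 13.1 kcal/mol too high.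

What does the kind of energy do to this number? Going from electronic energy to electronic energy with zero-point energy at B3LYP-D3(BJ)/def2-SVP in the gas phase moves the barrier, counted from the separated molecules, by 0.5 kcal/mol, which counts as about the same. Next, going from electronic energy to enthalpy at B3LYP-D3(BJ)/def2-SVP in the gas phase moves the barrier, counted from the separated molecules, by 0.1 kcal/mol, which counts as about the same. With free energy, going from electronic energy to free energy (harmonic, 1 atm) at B3LYP-D3(BJ)/def2-SVP in the gas phase raises the barrier, counted from the separated molecules, by 13.5 kcal/mol.

The treatment of low modes after Grimme places each vibration's entropy between that of a harmonic oscillator and that of a free rotor, closer to the rotor the softer the vibration, while zero-point energy and enthalpy stay harmonic. With it, going from electronic energy to free energy (low modes after Grimme, 1 atm) at B3LYP-D3(BJ)/def2-SVP in the gas phase raises the barrier, counted from the separated molecules, by 14.1 kcal/mol. At the other standard state, the same saddle point stands at a 23.3 kcal/mol barrier in free energy (low modes after Grimme, 1 M) above the separated molecules at ωB97M-V/def2-TZVP//B3LYP-D3(BJ)/def2-SVP in the gas phase.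

What do other levels give on the same geometries? With the saddle point and the minima on both sides kept as optimised at B3LYP-D3(BJ)/def2-SVP, the barrier in electronic energy above the separated molecules in the gas phase comes to 6.9 kcal/mol at B3LYP-D3(BJ)/def2-SVP, 11.4 kcal/mol at ωB97X-D/6-311+G(d,p), 13.8 kcal/mol at ωB97X-D/def2-TZVP and 11.1 kcal/mol at ωB97M-V/def2-TZVP.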